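In `CO[C:3]1=[C:7](OC(C)C)[CH2:2][N:8]=[N:6][CH2:1]1>>CO[C:3]([C:7](OC(C)C)=[CH2:2])=[CH2:1].[N:8]#[N:6]`, two bonds have to break: C2-N8 and C1-N6. No pair of separate atoms is joined by a new bond, and the remaining changes lie in bonds that already exist. C2-C7 rises to a double bond. C3-C1 rises to a double bond. C7-C3 drops to a single bond. N6-N8, drawn double in the ring, ends as the triple bond of dinitrogen. The reactant is a six-membered ring with two adjacent nitrogen atoms; a methoxy group stands on C3, an isopropoxy group stands on C7, and C1 and C2 are methylene carbons. The step drawn here, read from left to right, is a retro-Diels-Alder loss of dinitrogen from a 3,6-dihydropyridazine to a diene.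

How high is the saddle point of this step? And when one speaks of its barrier, which kind of energy is meant, and counted from where? A reference has to be named for these questions: unless something else is named, an energy here is an electronic energy at ωB97M-V/def2-TZVP on geometries from B3LYP-D3(BJ)/def2-SVP in the gas phase and a barrier is counted from the reactant at its lowest located minimum. On this convention the step has a barrier that comes to 14.1 kcal/mol in electronic energy above the reactant at its lowest located minimum at ωB97M-V/def2-TZVP//B3LYP-D3(BJ)/def2-SVP in the gas phase.

What becomes of this figure when the bare electronic energy gives way to other kinds of energy? Zero-point energy is the vibrational energy that every molecule keeps in its lowest vibrational state. With this term included, the step has a barrier that comes to 11.9 kcal/mol in electronic energy with zero-point energy above the reactant at its lowest located minimum at ωB97M-V/def2-TZVP//B3LYP-D3(BJ)/def2-SVP in the gas phase. Seen as a shift, at B3LYP-D3(BJ)/def2-SVP in the gas phase, electronic energy with zero-point energy in place of electronic energy lowers the barrier, counted from the reactant at its lowest located minimum, by 2.2 kcal/mol. The next kind of energy is enthalpy, and here the step has a barrier that comes to 12.1 kcal/mol in enthalpy above the reactant at its lowest located minimum at ωB97M-V/def2-TZVP//B3LYP-D3(BJ)/def2-SVP in the gas phase. As a shift, at B3LYP-D3(BJ)/def2-SVP in the gas phase, enthalpy in place of electronic energy lowers the barrier, counted from the reactant at its lowest located minimum, by 2.0 kcal/mol. Free energy comes next, with a barrier that comes to 11.7 kcal/mol in free energy (harmonic, 1 atm) above the reactant at its lowest located minimum at ωB97M-V/def2-TZVP//B3LYP-D3(BJ)/def2-SVP in the gas phase. A separate treatment of the low modes gives a barrier that comes to 11.7 kcal/mol in free energy (low modes after Grimme, 1 atm) above the reactant at its lowest located minimum at ωB97M-V/def2-TZVP//B3LYP-D3(BJ)/def2-SVP in the gas phase. The other standard state gives a barrier that comes to 11.7 kcal/mol in free energy (harmonic, 1 M) above the reactant at its lowest located minimum at ωB97M-V/def2-TZVP//B3LYP-D3(BJ)/def2-SVP in the gas phase. With both of these choices made, the step has a barrier that comes to 11.7 kcal/mol in free energy (low modes after Grimme, 1 M) above the reactant at its lowest located minimum at ωB97M-V/def2-TZVP//B3LYP-D3(BJ)/def2-SVP in the gas phase.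

From where is the count made? The barriers so far start from the reactant at its lowest located minimum. The path of the step also has an end point of its own on the reactant side, and this is a second possible zero. From that point the step has a barrier that comes to 14.1 kcal/mol in electronic energy above the minimum at the reactant end of the path at ωB97M-V/def2-TZVP//B3LYP-D3(BJ)/def2-SVP in the gas phase.

Where does the step lead? The path ends at the diene `C=C(OC)C(=C)OC(C)C` and at `N#N`. The step has a reaction energy of -41.2 kcal/mol in electronic energy between the minima at the two ends of the path at ωB97M-V/def2-TZVP//B3LYP-D3(BJ)/def2-SVP in the gas phase. The geometry level shows a reaction energy of -35.9 kcal/mol in electronic energy between the minima at the two ends of the path at B3LYP-D3(BJ)/def2-SVP in the gas phase.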